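Which bonds change in the step `C[C:8]1=[C:5](C)[C@H:4](c2ccco2)[C:2]1=O>>C[C:8](/[C:5](C)=[CH:4]\c1ccco1)=[C:2]=O`, and how high is its barrier?

Read the reactant `C[C:8]1=[C:5](C)[C@H:4](c2ccco2)[C:2]1=O` around its ring. C2 is the carbonyl carbon, and its oxygen stands outside the ring. On one side C2 is bonded to C8, which carries a methyl group. On the other side C2 is bonded to C4, which carries one hydrogen and a furyl group, joined through the furan carbon next to the furan oxygen. C4 is the stereocentre of the molecule as drawn. C5 carries the second methyl group and is bonded to C4, and C5 and C8 share the double bond of the ring. The four carbons C2, C4, C5 and C8 make up a four-membered ring. The step drawn here, read from left to right, is an electrocyclic ring opening of a cyclobutenone to a vinylketene.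

One bond of the ring breaks: C2-C4. C2 keeps its oxygen and stays bonded to C8, and C2-C8 rises to a double bond. C5-C4 rises to a double bond, and C8-C5 drops to a single bond. The product `C[C:8](/[C:5](C)=[CH:4]\c1ccco1)=[C:2]=O` is an open chain. In it, C2 is the central carbon of the ketene, double-bonded to both C8 and its oxygen. C8 bears its methyl group and is singly bonded to C5, while C5 bears its methyl group. C4 bears its hydrogen and the furyl group and is no longer a stereocentre. No hydrogen shifts from one atom to another, and the furan ring has no bond among those that change.

On geometries from B3LYP-D3(BJ)/def2-SVP throughout: electronic energies in the gas phase, with barriers from the minimum at the reactant end of the path. At M06-2X/def2-TZVP this step's barrier is 29.6 kcal/mol, at ωB97M-V/def2-TZVP 31.0 kcal/mol: a move by +1.4 kcal/mol. The class's own record, 95 steps computed alike: a median move of +1.0 kcal/mol, eight of ten from +0.6 kcal/mol to +1.5 kcal/mol: this step lies inside that span. What to allow for on a next step of this class computed alike: 0.5 kcal/mol around the barrier at M06-2X/def2-TZVP with the class's median added, as in eight of ten or more of these steps. For this step too the sum came within the allowance: 30.6 kcal/mol, 0.4 kcal/mol from its barrier at ωB97M-V/def2-TZVP; taken as it is, the barrier at M06-2X/def2-TZVP misses that at ωB97M-V/def2-TZVP by 1.4 kcal/mol; this step is one of the 95 steps counted.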